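Put a sulfur directly on the alkyne carbon that has to take a new bond, in place of a methoxymethyl group: what does that swap do to the barrier of the ring closure?

The methylthio member runs like this: `C=C/[CH:1]=[N+:3](\C)[CH2-:2].CS[C:6]#[CH:8]>>C=C[C@H:1]1[N:3](C)[CH2:2][C:6](SC)=[CH:8]1`. One partner is the ylide `C=C/[CH:1]=[N+:3](\C)[CH2-:2]`. Its three reacting atoms are C1, N3 and C2. C1 bears the vinyl group, N3 bears a methyl group and a formal plus charge, and C2 is a methylene end with a formal minus charge. The other partner is the terminal alkyne `CS[C:6]#[CH:8]`, where the methylthio group stands on C6 and C8 carries a hydrogen. The methoxymethyl member keeps the same ylide and takes `COC[C:6]#[CH:8]` as its alkyne, with the same labels.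

Two bonds form: C1-C8 and C2-C6. Together with N3 they close a five-membered ring, and the vinyl group stays on C1 as a side chain. C1-N3 drops to a single bond. C8-C6 is drawn triple in the alkyne and double in the product.

The one change therefore sits on C6, an atom that gains a bond. In one alkyne, sulfur is attached to C6. In the other, a methylene carbon is attached there. C8 is the neighbouring alkyne carbon, and it is the same in both.

That leaves three questions. How far does the barrier move? Does the bond at the substituted carbon run ahead of the other one at the transition state? Where does the step end?

Take the barrier to begin with. Unless something else is named, an energy here is an electronic energy at ωB97M-V/def2-TZVP on geometries from B3LYP-D3(BJ)/def2-SVP in the gas phase, and a barrier is counted from the separated molecules. With that convention in place, from the methoxymethyl member to the methylthio member the barrier in electronic energy above the separated molecules at ωB97M-V/def2-TZVP//B3LYP-D3(BJ)/def2-SVP in the gas phase goes down by 2.1 kcal/mol, from -1.5 kcal/mol to -3.6 kcal/mol.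

Next come the two new bonds, and for these a measure of bond change is needed: bond orders are Wiberg bond orders in the IAO basis, at B3LYP-D3(BJ)/def2-SVP. The group stands on C6. The bond to ask about now is C2-C6, the one that closes on that carbon, and its partner in the ring closure is C1-C8. Starting with the alkyne that has the ether side chain, C2-C6 and C1-C8 are about equally far along at the transition state of the methoxymethyl member. Now the sulfur alkyne: C1-C8 and C2-C6 are about equally far along at the transition state of the methylthio member.

How far along the path does the saddle point come? In the calculation, the transition state is early in both members. Set side by side, the two members are about the same in the mean share of their change in bond order that the two forming bonds have made, the share of its change in bond order that C1-C8 has made, the share of its change in bond order that C2-C6 has made and the synchronicity, all at the transition state.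

Now the far end of the path, the finished rings. Here the reaction energy in electronic energy between the separate, relaxed molecules of the two sides at ωB97M-V/def2-TZVP//B3LYP-D3(BJ)/def2-SVP in the gas phase for the methoxymethyl member, -84.4 kcal/mol, is higher than that for the methylthio member, -85.9 kcal/mol.

Last comes the pair of barriers from the geometry calculation itself: the barrier in electronic energy above the separated molecules at B3LYP-D3(BJ)/def2-SVP in the gas phase for the methoxymethyl member, -3.2 kcal/mol, is higher than that for the methylthio member, -5.3 kcal/mol.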